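`c1ccc(-[c:9]2[c:1]([O:5][CH2:2][CH:8]=[CH2:7])cc[cH:4][cH:6]2)nc1`

Start with the left-hand structure. A benzene ring carries two groups on neighbouring carbons: C1 holds the oxygen O5 of an allyl ether, and C9 holds a pyridine ring, joined through the carbon next to its nitrogen. C9 has no hydrogen, and its other ring neighbour is C6. In the allyl chain, O5 is tied to the methylene carbon C2, C2 is joined to C8, and C8 is double-bonded to the terminal carbon C7. Drawn out, the step is `c1ccc(-[c:9]2[c:1]([O:5][CH2:2][CH:8]=[CH2:7])cc[cH:4][cH:6]2)nc1>>C1=C[CH:4]=[CH:6][C@:9](c2ccccn2)([CH2:7][CH:8]=[CH2:2])[C:1]1=[O:5]`.

The step drawn here, read from left to right, is a Claisen-type [3,3]-sigmatropic rearrangement of an allyl vinyl or allyl aryl ether, sulfide or amine.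

Reading across the arrow, C9-C7 forms and O5-C2 breaks. C1-O5 rises to a double bond, C8-C7 drops to a single bond, and C2-C8 rises to a double bond. C9 ends up with four carbon neighbours, the pyridine ring among them, and the six-membered ring is now a dienone.

From the structures one would expect the main cost to be the loss of the benzene ring. That cost should be only partly repaid by the new carbonyl and, the forecaster mistakenly thought, by a strong carbon-carbon bond in place of a weaker carbon-oxygen bond; in fact a carbon-carbon single bond is on average no stronger than a carbon-oxygen one. The forecaster reasoned that the pyridine ring would lose its conjugation with the benzene ring and would have to fit into a quaternary centre beside the new allyl chain. The forecaster concluded that the dienone should lie above the reactant. The forecaster reasoned that the benzene ring would already be disturbed at the transition state, and that the pyridine ring on C9 should add to the barrier.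

The calculation locates a saddle point with six of the labelled atoms in a ring, laid out as a chair. How high is it? Unless the sentence names something else, read every energy as electronic energy at ωB97M-V/def2-TZVP on geometries from B3LYP-D3(BJ)/def2-SVP in the gas phase and every barrier as measured from the reactant at its lowest located minimum. The calculation arrives at a 37.4 kcal/mol barrier at ωB97M-V/def2-TZVP//B3LYP-D3(BJ)/def2-SVP in the gas phase, in electronic energy, above the reactant at its lowest located minimum. The blind forecast of 34.0 kcal/mol for the barrier in electronic energy above the reactant at its lowest located minimum at ωB97M-V/def2-TZVP//B3LYP-D3(BJ)/def2-SVP in the gas phase lies 3.4 kcal/mol under the calculated value.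

That figure is only one way of quoting the same saddle point. Zero-point energy brings a 35.8 kcal/mol barrier at ωB97M-V/def2-TZVP//B3LYP-D3(BJ)/def2-SVP in the gas phase, in electronic energy with zero-point energy, above the reactant at its lowest located minimum. Enthalpy gives a 35.5 kcal/mol barrier at ωB97M-V/def2-TZVP//B3LYP-D3(BJ)/def2-SVP in the gas phase, in enthalpy, above the reactant at its lowest located minimum. Free energy comes next, with a 37.0 kcal/mol barrier at ωB97M-V/def2-TZVP//B3LYP-D3(BJ)/def2-SVP in the gas phase, in free energy (harmonic, 1 atm), above the reactant at its lowest located minimum.

The treatment of low modes after Grimme places the entropy of each vibration between that of a harmonic oscillator and that of a free rotor, closer to the rotor the softer the vibration, and it keeps zero-point energy and enthalpy harmonic. With that treatment the calculation has a 36.5 kcal/mol barrier at ωB97M-V/def2-TZVP//B3LYP-D3(BJ)/def2-SVP in the gas phase, in free energy (low modes after Grimme, 1 atm), above the reactant at its lowest located minimum. A change of standard state gives a 37.0 kcal/mol barrier at ωB97M-V/def2-TZVP//B3LYP-D3(BJ)/def2-SVP in the gas phase, in free energy (harmonic, 1 M), above the reactant at its lowest located minimum. The same change with the low-mode treatment gives a 36.5 kcal/mol barrier at ωB97M-V/def2-TZVP//B3LYP-D3(BJ)/def2-SVP in the gas phase, in free energy (low modes after Grimme, 1 M), above the reactant at its lowest located minimum.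

The method is the next question. On the geometries optimised at B3LYP-D3(BJ)/def2-SVP, the saddle point's and those of the minima on both sides, the barrier in electronic energy above the reactant at its lowest located minimum in the gas phase comes to 30.9 kcal/mol at B3LYP-D3(BJ)/def2-SVP, 35.5 kcal/mol at B3LYP/6-31G(d), 37.2 kcal/mol at M06-2X/6-311+G(d,p), 38.0 kcal/mol at ωB97X-D/def2-TZVP and 37.4 kcal/mol at ωB97M-V/def2-TZVP. Taking the shifts in turn, from B3LYP-D3(BJ)/def2-SVP to B3LYP/6-31G(d)//B3LYP-D3(BJ)/def2-SVP the barrier, counted from the reactant at its lowest located minimum, rises by 4.6 kcal/mol; both barriers are in electronic energy in the gas phase. Next, from B3LYP-D3(BJ)/def2-SVP to M06-2X/6-311+G(d,p)//B3LYP-D3(BJ)/def2-SVP the barrier, counted from the reactant at its lowest located minimum, rises by 6.3 kcal/mol; both barriers are in electronic energy in the gas phase. Finally, from B3LYP-D3(BJ)/def2-SVP to ωB97X-D/def2-TZVP//B3LYP-D3(BJ)/def2-SVP the barrier, counted from the reactant at its lowest located minimum, rises by 7.1 kcal/mol; both barriers are in electronic energy in the gas phase.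

That leaves the far end of the path, the dienone. The optimised structures show a 13.5 kcal/mol reaction energy at B3LYP-D3(BJ)/def2-SVP in the gas phase, in electronic energy, between the minima at the two ends of the path. The path carries an 11.0 kcal/mol reaction energy at ωB97M-V/def2-TZVP//B3LYP-D3(BJ)/def2-SVP in the gas phase, in electronic energy, between the minima at the two ends of the path. The step has an 11.6 kcal/mol reaction energy at ωB97M-V/def2-TZVP//B3LYP-D3(BJ)/def2-SVP in the gas phase, in electronic energy, between the reactant and the product, each at its lowest located minimum. The blind forecast of 2.0 kcal/mol for the reaction energy in electronic energy between the reactant and the product, each at its lowest located minimum at ωB97M-V/def2-TZVP//B3LYP-D3(BJ)/def2-SVP in the gas phase lies 9.6 kcal/mol under the calculated value.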